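What can be read off the drawing before any number is asked for? The reactant `[NH2:3][C:2](=[O:7])[CH:5]1CC1` is a primary amide hung on a cyclopropane. C5 is the ring carbon that carries the amide carbon C2, and it holds one hydrogen, H5. C2 bears the carbonyl oxygen O7 and the nitrogen N3, and N3 holds H3. With labels the step is `C1C[CH:5]1[C:2](=[O:7])[NH2:3]>>[H][H].[H]/[N:3]=[C:2]1\[O:7][C:5]12CC2`.

Which bonds must change? C5-H5 breaks and N3-H3 breaks. H3-H5 forms, giving `[H][H]`. O7-C5 forms, so a three-membered ring of C2, O7 and C5 closes, sharing C5 with the cyclopropane in `[H]/[N:3]=[C:2]1\[O:7][C:5]12CC2`. C2-O7 drops to a single bond and N3-C2 rises to a double bond. The reacting atoms make a ring of six atoms at the transition state.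

What would one expect from this alone? The forecaster reasoned that C5 and N3 both hold their hydrogens tightly, and that the amide would have to give up its stabilisation while no new bond yet pays for it. The forecaster judged the products to be poor in energy, so it expected a costly climb and a transition state lying toward the product side. On timing, the forecaster argued that the oxygen could close onto C5 only once C5 had begun to shed its hydrogen, so the two hydrogens should meet first. It expected the carbon-oxygen closure to come as a separate second phase beyond the saddle point, within one barrier.

Before any of this can be tested, two conventions have to be known. On the energies, barriers are counted from the minimum at the reactant end of the path; unless something else is named they are given in electronic energy, in the gas phase, at B3LYP-D3(BJ)/def2-SVP. On the bonds, the bond orders are of Wiberg's kind, in the IAO basis.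

How high is the top? The calculation gives a barrier of 112.3 kcal/mol in electronic energy above the minimum at the reactant end of the path at B3LYP-D3(BJ)/def2-SVP in the gas phase. On the same geometries the calculation gives a barrier of 116.9 kcal/mol in electronic energy above the minimum at the reactant end of the path at ωB97M-V/def2-TZVP//B3LYP-D3(BJ)/def2-SVP in the gas phase. On the height: the blind forecast of 95.0 kcal/mol for the barrier in electronic energy above the minimum at the reactant end of the path at B3LYP-D3(BJ)/def2-SVP in the gas phase came out 17.3 kcal/mol too low.

Where do the four bonds stand at the top? The thing to look at is whether the two hydrogens are still held by C5 and N3, and how close O7 has come to C5. The calculation finds that at 38% of the stretch of the path in which the bonds change the electronic energy at B3LYP-D3(BJ)/def2-SVP in the gas phase is 112.3 kcal/mol above the minimum at the reactant end of the path, with H3-H5 at 0.85 Å (bond order 0.69), O7-C5 at 2.07 Å (0.37), C5-H5 at 1.85 Å (0.18), N3-H3 at 1.71 Å (0.17). As for the two bonds to hydrogen, at the transition state, N3-H3 and C5-H5 are about equally far along. As for the ring closure, at the transition state, H3-H5 is further along than O7-C5. On the position of the saddle point: the blind forecast that the transition state would be late holds: judged by how far the bond changes have come, the transition state is late.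

Does the sequence along the whole path say the same? Two marks are needed, one for each forming bond. For the dihydrogen, H3-H5 is half changed at 27% of the stretch of the path in which the bonds change. For the ring, O7-C5 is half changed at 46% of that stretch. On the sequence: the blind forecast that H3-H5 would change before O7-C5 along the path holds: along the path O7-C5 lags behind H3-H5.

What is left to be done near the product end? There the dihydrogen and the gap between O7 and C5 are the things to inspect. According to the calculation, at 93% of the stretch of the path in which the bonds change the electronic energy at B3LYP-D3(BJ)/def2-SVP in the gas phase is 96.4 kcal/mol above the minimum at the reactant end of the path, with H3-H5 at 0.77 Å (bond order 0.96), O7-C5 at 1.78 Å (0.70), C5-H5 at 2.63 Å (0.00), N3-H3 at 2.23 Å (0.03).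

Is the closure then a phase of its own? On the shape of the path: the blind forecast that the path would run in two stages does not hold: along the path the bonds change in one stage.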